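In `F/[CH:4]=[CH:1]/[C:8](Cl)=[CH:9]\[CH3:3]>>F[CH2:4]/[CH:1]=[C:8](/Cl)[CH:9]=[CH2:3]`, the bond H3-C4 has to form and the bond H3-C3 has to break. As drawn, from left to right, this step is a [1,5]-sigmatropic hydrogen shift. H3 starts on the methyl carbon C3 and has to reach C4, the carbon bearing fluorine, at the other end of the five-carbon chain C3, C9, C8, C1, C4. Chlorine stays on C8 throughout. Read along the chain, C3-C9 rises to a double bond and C8-C1 rises to a double bond, whereas C9-C8 drops to a single bond and C1-C4 drops to a single bond.

How high does the saddle point between these two structures lie? What becomes of that number when the same structures are treated at other levels, and when a surrounding medium enters? One saddle point can carry several correct barriers, and the convention therefore comes first. Unless something else is named, an energy here is an electronic energy at ωB97M-V/def2-TZVP on geometries from B3LYP-D3(BJ)/def2-SVP in the gas phase and a barrier is counted from the reactant at its lowest located minimum. In the calculation, the climb to the saddle point comes out as a barrier that comes to 39.6 kcal/mol in electronic energy above the reactant at its lowest located minimum at ωB97M-V/def2-TZVP//B3LYP-D3(BJ)/def2-SVP in the gas phase.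

The structures now stay fixed and the energy method changes. Across the levels of the calculation, one set of structures, the saddle point and the minima on both sides as optimised at B3LYP-D3(BJ)/def2-SVP, gives a barrier in electronic energy above the reactant at its lowest located minimum in the gas phase of 37.3 kcal/mol at B3LYP-D3(BJ)/def2-SVP, 37.5 kcal/mol at B3LYP-D3(BJ)/def2-TZVP, 38.6 kcal/mol at ωB97X-D/6-311+G(d,p), 39.0 kcal/mol at ωB97X-D/def2-SVP and 39.6 kcal/mol at ωB97M-V/def2-TZVP. Each value can then be set against the level of the geometries themselves. Within one functional, with B3LYP-D3(BJ)/def2-SVP as the reference, B3LYP-D3(BJ)/def2-TZVP//B3LYP-D3(BJ)/def2-SVP moves the barrier, counted from the reactant at its lowest located minimum, by no more than 0.2 kcal/mol, in electronic energy in the gas phase: the two values count as about the same. A change of functional comes next: with B3LYP-D3(BJ)/def2-SVP as the reference, ωB97X-D/6-311+G(d,p)//B3LYP-D3(BJ)/def2-SVP gives a barrier, counted from the reactant at its lowest located minimum, that is 1.3 kcal/mol higher, in electronic energy in the gas phase. For that functional with another basis set, with B3LYP-D3(BJ)/def2-SVP as the reference, ωB97X-D/def2-SVP//B3LYP-D3(BJ)/def2-SVP gives a barrier, counted from the reactant at its lowest located minimum, that is 1.7 kcal/mol higher, in electronic energy in the gas phase.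

Two solvents remain, each treated with two continuum models. For the first solvent, the barrier, counted from the reactant at its lowest located minimum, moves by 0.3 kcal/mol on the way from the gas phase into a conductor-like polarizable continuum model of toluene, at B3LYP-D3(BJ)/def2-SVP, in electronic energy: the two values count as about the same. In its second model, the barrier, counted from the reactant at its lowest located minimum, moves by 0.7 kcal/mol on the way from the gas phase into the SMD (solvation model based on density) continuum model of toluene, at B3LYP-D3(BJ)/def2-SVP, in electronic energy: the two values count as about the same. Turning to the other solvent, the barrier, counted from the reactant at its lowest located minimum, moves by 0.5 kcal/mol on the way from the gas phase into a conductor-like polarizable continuum model of acetonitrile, at B3LYP-D3(BJ)/def2-SVP, in electronic energy: the two values count as about the same. Its second model completes the series: the barrier, counted from the reactant at its lowest located minimum, falls by 1.1 kcal/mol on the way from the gas phase into the SMD (solvation model based on density) continuum model of acetonitrile, at B3LYP-D3(BJ)/def2-SVP, in electronic energy.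

Where does the step lead, once the former H3 is bound to C4 and C3 has become a methylene end? The step has a 4.5 kcal/mol reaction energy in electronic energy between the minima at the two ends of the path at B3LYP-D3(BJ)/def2-SVP in the gas phase. The path shows a 3.0 kcal/mol reaction energy in electronic energy between the minima at the two ends of the path at ωB97M-V/def2-TZVP//B3LYP-D3(BJ)/def2-SVP in the gas phase.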